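Look first at what hangs on the reacting atoms. The azide `N#CC[N:1]=[N+:2]=[N-:3]` carries a cyanomethyl group on N1, while N3 at the other end carries no group at all. N2 sits in the middle and bonds to neither alkyne carbon. The alkyne `C[C:6]#[C:5]c1ccc(Cl)cc1` has a methyl group on C6 and a para-chlorophenyl ring on C5. The cyano group stands on the carbon next to N1, and the chlorine stands well away from the reacting atoms as drawn. Both ends of the azide have to bond to the alkyne, and the two alkyne carbons carry different groups, so the partners can line up in two ways.

On path 1, drawn as `N#CC[N:1]=[N+:2]=[N-:3].C[C:6]#[C:5]c1ccc(Cl)cc1>>C[c:6]1[n:1](CC#N)[n:2][n:3][c:5]1-c1ccc(Cl)cc1`, N1-C6 and N3-C5 form. The nitrogen with the cyanomethyl group ends up bonded to the methyl-bearing carbon, and the aryl-bearing carbon ends up bonded to N3. On path 2, drawn as `N#CC[N:1]=[N+:2]=[N-:3].C[C:6]#[C:5]c1ccc(Cl)cc1>>C[c:6]1[n:3][n:2][n:1](CC#N)[c:5]1-c1ccc(Cl)cc1`, the pairing swaps: N1-C5 and N3-C6 form, and the cyanomethyl group ends up on the nitrogen bonded to the aryl-bearing carbon. Either way the product has a ring of five atoms, three nitrogens and two carbons, carrying the same three groups. C5-C6 is a triple bond in the alkyne and a ring bond in the product.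

The forecaster reasoned that the two paths would differ in what stands next to the cyanomethyl arm. The forecaster thought that a twisted chlorophenyl ring would press on that arm on path 2, and that the ring would be forced out of conjugation with the new ring. A methyl group should leave the arm room on path 1. The forecaster argued that the cyano group would draw density out of the azide, and that the azide's empty orbital would then count for more. The forecaster mistakenly took that orbital to be concentrated on N1 (in an azide it is larger on the unsubstituted end, N3), and held that the filled orbital of the alkyne should be larger on C6. The forecaster expected that both effects would pair N1 with C6, and that path 1 would have the lower barrier. It guessed the size of the gap between them as well.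

Energies are given in electronic energy at ωB97M-V/def2-TZVP//B3LYP-D3(BJ)/def2-SVP in the gas phase and a barrier is counted from the separated molecules, unless something else is named. The blind forecast that path 1 would have the lower barrier does not hold: the barrier in electronic energy above the separated molecules at ωB97M-V/def2-TZVP//B3LYP-D3(BJ)/def2-SVP in the gas phase on path 2, 18.5 kcal/mol, is lower than that on path 1, 20.6 kcal/mol. As to the size of the gap, the blind forecast of 1.5 kcal/mol for the gap by which path 1 would lie below the other, both barriers taken in electronic energy above the separated molecules at ωB97M-V/def2-TZVP//B3LYP-D3(BJ)/def2-SVP in the gas phase, came out 3.6 kcal/mol too large.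

In the calculation, path 2 is favoured over path 1, of the paths computed, and the barrier in electronic energy above the separated molecules at ωB97M-V/def2-TZVP//B3LYP-D3(BJ)/def2-SVP in the gas phase of path 2 lies 2.1 kcal/mol below that of path 1.

Next come the two saddle points themselves. Bond orders are Wiberg bond orders in the IAO basis, at B3LYP-D3(BJ)/def2-SVP. On path 1, N1-C6 has made 20% of its change in bond order at the transition state of path 1, and N3-C5 has made 22% of its change in bond order. At the transition state of path 1, N3-C5 and N1-C6 are about equally far along. Turning to path 2, N1-C5 has made 19% of its change in bond order at the transition state of path 2, and N3-C6 has made 24% of its change in bond order. At the transition state of path 2, N3-C6 and N1-C5 are about equally far along.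

Setting the two saddle points side by side, the mean share of their change in bond order that the two forming bonds have made at the transition state of path 1, 21%, and that at the transition state of path 2, 22%, are about the same. On where each one sits along its path, the transition state is early in both paths. Another question concerns each pair of forming bonds, and here the synchronicity at the transition state of path 1, 0.97, is larger than that at the transition state of path 2, 0.90.

At the end of each path stands the finished ring, and the reaction energy in electronic energy between the separate, relaxed molecules of the two sides at ωB97M-V/def2-TZVP//B3LYP-D3(BJ)/def2-SVP in the gas phase on path 1, -73.1 kcal/mol, and that on path 2, -72.2 kcal/mol, are about the same.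

One more pair of barriers belongs here: the barrier in electronic energy above the separated molecules at B3LYP-D3(BJ)/def2-SVP in the gas phase on path 1, 15.0 kcal/mol, is higher than that on path 2, 12.9 kcal/mol.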